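Study notes, for later me. Read the partners off the drawing first. In `C[C:9](C)=[N+:8]=[N-:3]` the carbon C9 carries two methyl groups and a double bond to N8. N8 is joined by a second double bond to N3, the terminal nitrogen, and the formal charges sit on these two nitrogens: plus on N8, minus on N3. In `O=[N+]([O-])c1cccc(C[C:1]#[CH:5])c1` the triple bond runs between C1 and C5. C5 is the terminal carbon and bears one hydrogen. C1 bears a methylene group, and that methylene links it to a benzene ring, where a nitro group stands meta to the methylene.

The whole step as drawn: `C[C:9](C)=[N+:8]=[N-:3].O=[N+]([O-])c1cccc(C[C:1]#[CH:5])c1>>C[C:9]1(C)[N:8]=[N:3][CH:5]=[C:1]1Cc1cccc([N+](=O)[O-])c1`.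

As drawn, from left to right, this step is a 1,3-dipolar cycloaddition of a diazo compound to an alkyne.

Two bonds form: C9-C1 and N3-C5. The drawn product holds a five-membered ring. C9-N8 drops to a single bond. C1-C5 is drawn as a triple bond on the left and as a double bond on the right. N8 and N3 carry no formal charge in the product.

Conventions for everything below. What follows is electronic energy at B3LYP-D3(BJ)/def2-SVP in the gas phase, with each barrier counted from the complex of the two partners, wherever nothing else is named. Charges are IAO charges and bond orders are Wiberg bond orders in the IAO basis.

Where does the transition state lie? The transition state lies at 33% of the stretch of the path in which the bonds change. The atoms to watch there are C9, C1, N3 and C5: at 33% of the stretch of the path in which the bonds change, the electronic energy at B3LYP-D3(BJ)/def2-SVP in the gas phase is 18.4 kcal/mol above the complex of the two partners, with C9-C1 at 2.32 Å (bond order 0.27), N3-C5 at 2.27 Å (0.27).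

How high is the barrier at that saddle point? The calculation finds a barrier of 18.4 kcal/mol at B3LYP-D3(BJ)/def2-SVP in the gas phase, in electronic energy, above the complex of the two partners. Beside it stands a barrier of 19.2 kcal/mol at ωB97M-V/def2-TZVP//B3LYP-D3(BJ)/def2-SVP in the gas phase, in electronic energy, above the complex of the two partners.

How far have the forming bonds come at the transition state? The two forming bonds have made 26% of their change in bond order at the transition state, on average: by that measure (under 40% early, over 60% late) it is early; where it lies on the way, in per cent of the stretch, is another measure. The path runs in one stage.

In the drawn product C9 has two methyl carbons, C1 and N8 as its neighbours, and C5 keeps its hydrogen.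

What lengths do C9-C1 and N3-C5 reach along the stretch? At 100% of the stretch of the path in which the bonds change, the electronic energy at B3LYP-D3(BJ)/def2-SVP in the gas phase is 42.1 kcal/mol below the complex of the two partners, with C9-C1 at 1.57 Å (bond order 0.96), N3-C5 at 1.53 Å (1.02). The path goes on beyond the point at 100% of that stretch: the energy there is still 6.1 kcal/mol above the minimum at the product end of the path. The calculation gives a -48.2 kcal/mol reaction energy at B3LYP-D3(BJ)/def2-SVP in the gas phase, in electronic energy, between the minima at the two ends of the path.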